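Let's go through this case together. What could the forecaster see? It saw the structures, the bonds that change, the level, the medium and the question being asked. What could it not see? It had no number from the calculation. You begin in the same position, with the reaction as drawn: `O=c1oc2c(C)[c:8](c(cc2c(c1)C)-c1cc2ccc(cc2[nH]1)F)[O-:7].[CH3:4][Br:1]>>[O:7]([CH3:4])[c:8]1c(-c2cc3ccc(F)cc3[nH]2)cc2c(oc(cc2C)=O)c1C.[Br-:1]`.

What happens here is a substitution of halide by an aryloxide.

Call the anion the substrate and its partner the bromomethane. In the substrate, O7 is bonded to the ring carbon C8 and bears the formal negative charge. In the bromomethane, the methyl carbon C4 is bonded to Br1. In the products, O7-C4 is a new bond and C4-Br1 is lost.

What would you forecast from those drawings? The forecaster reasoned that a methyl carbon and a bromide leaving group should make small demands on their own. It thought that the charge on O7 was spread into the ring and on into the lactone carbonyl. The forecaster assumed that the nitrogen-hydrogen group of the indole would hold that charge more firmly still. It expected the barrier to include the loss of the attraction between the two partners, and it expected a further cost for pulling charge out of the delocalised system. It concluded that this anion would face a higher barrier than a strongly basic alkoxide would.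

And the transition state? The forecaster pictured a fairly balanced one. It expected C4-Br1 to be stretched beyond its length in the reactant, and it expected O7-C4 to stay well beyond its final length.

Now let's turn to the calculation. Both energies and geometries were obtained with OrbMol v2, which is a neural network potential. One convention for what comes next: barriers count from the complex of both partners, in gas-phase electronic energy, unless said otherwise.

How high does the barrier lie? The calculation shows a barrier of 20.7 kcal/mol. The blind guess of 17.0 kcal/mol for the barrier proved 3.7 kcal/mol too low. One starting conformer lies behind the barrier.

Next, look at the electrons. GFN2-xTB provided both the charges and the Wiberg bond orders. On charge, the substrate has given up charge at the transition state, and the bromomethane has taken up charge at the saddle point. The saddle point shows a bond order of 0.45 for O7-C4 in the transition state, a bond order of 0.44 for C4-Br1 and a bond order of 1.25 for C8-O7.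

What about the geometry of the bond that breaks? The optimised structures give a C4-Br1 length of 1.95 Å in the path's first minimum and a C4-Br1 distance of 2.52 Å at the saddle point. The guess of 2.32 Å for C4-Br1 came out 0.20 Å too short.

And the bond that forms? Here the optimised structures give an O7-C4 separation of 1.45 Å at the path's end and an O7-C4 distance of 1.89 Å in the transition structure. The forecast of 1.98 Å for O7-C4 ended up 0.09 Å too long. The potential was built to copy ωB97M-V/def2-TZVPD.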